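`CC[CH2:5][C@@H:6](C=O)[O:9][C:4](SC)=[S:1]>>CC/[CH:5]=[CH:6]\C=O.CS[C:4](=[O:9])[SH:1]`

`CS[C:4](=[S:1])[O:9][C@H:6](C=O)[CH2:5]C(F)(F)F>>CS[C:4]([SH:1])=[O:9].O=C/[CH:6]=[CH:5]\C(F)(F)F`

The pair shown is made of two reactions of a single class: each time, from left to right as drawn, a Chugaev elimination.

The two structures differ in one group: the ethyl member has an ethyl group on C5, and the trifluoromethyl member has a trifluoromethyl group on that carbon. The left-hand side of each reaction is a single molecule. In it, C5 carries H5 and the varied group and is bonded to C6. C6 carries an aldehyde group and O9, and O9 is bonded to C4, which bears a methylsulfanyl group and a double bond to S1. The right-hand side of each reaction is two molecules. One is an unsaturated aldehyde with a double bond between C5 and C6. The other is built on C4, which has a double bond to O9 and a single bond to S1, and S1 carries the former H5. In both members H5-S1 forms, H5-C5 breaks and C6-O9 breaks. C5-C6 rises to a double bond, O9-C4 rises to a double bond, and C4-S1 drops to a single bond. The varied group sits directly on C5 on both sides: on the left-hand side on the carbon that holds H5, next to C6, and on the right-hand side on one end of the double bond C5-C6.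

Two reaction energies within 1.0 kcal/mol of each other are too close to call; otherwise the more negative one is named as the lower; in the solvent model no structure is relaxed again: reactants and products stand as optimised in the gas phase; the level B3LYP-D3(BJ)/def2-SVP and electronic energy are common to the four reaction energies; either member's reaction energy is a difference between the separate, relaxed molecules of the two sides: right-hand side less left-hand side. In the gas phase the ethyl member shows a reaction energy of 10.7 kcal/mol, the trifluoromethyl member one of 18.4 kcal/mol, so that the ethyl member lies 7.7 kcal/mol lower. The ethyl member has a reaction energy of 9.8 kcal/mol in a conductor-like polarizable continuum model of toluene, the trifluoromethyl member one of 17.3 kcal/mol, so that the ethyl member lies 7.5 kcal/mol lower. The trifluoromethyl member's reaction energy less the ethyl member's equals the energy of an exchange on paper, in which the trifluoromethyl member's reaction runs forwards and the ethyl member's backwards. The step from the gas phase to the conductor-like model of toluene changes the reaction energy of the ethyl member by -0.9 kcal/mol and that of the trifluoromethyl member by -1.1 kcal/mol: the difference goes from +7.7 kcal/mol to +7.5 kcal/mol, a change of 0.2 kcal/mol. In this class, where 124 pairs of 141 reactions are counted, a reaction energy shifts by 0.8 kcal/mol in the median, a difference by 0.3 kcal/mol (sizes only); eight in ten differences change by 0.6 kcal/mol at most; of 96 pairs with a lower member in the gas phase, that member is still the lower in the conductor-like model of toluene in 90, the other one in none, and the call is too close in 6; the pairs counted for the class include this pair. In the case of one more pair from this class, the difference in the conductor-like model of toluene can be put equal to the one in the gas phase, a rule that is off by 0.6 kcal/mol or less eight times out of ten; the lower member stays the lower in 90 of 96 pairs that can be ranked; one reaction energy alone shifts by 0.8 kcal/mol in the median, at least double the 0.3 kcal/mol of a difference; whether the continuum model is right in itself, these counts do not say. Carried over unchanged, this pair's difference would be off by 0.2 kcal/mol, within the 0.6 kcal/mol allowed; the ranking is the same both times: the ethyl member lies lower in the gas phase and in the conductor-like model of toluene.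

How often such an estimate holds was counted on some computed cases of the class; for further cases it may hold less often.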